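We start at the chlorine that sits beside the moving bond in `Cc1c(F)cc(C(=O)NC2CC2)cc1-c1c[cH:1][n:8]2c(c1)n[n:4][c:3]2-[c:6]1[c:2](Cl)cnc[cH:5]1`, compound P, and in `c1cn[c:9]2c(c1)[nH][cH:14][c:15]2-[c:10]1[n:13]c(NC2CCCCC2)nc[c:16]1[Cl:12]`, compound Q. In each drawing that chlorine rides on a six-membered ring containing nitrogen, and the moving bond runs from that ring to the five-membered ring of a fused bicycle. A neural network potential named OrbMol v2 gave both geometries and energies. The drawings part ways at the rings themselves: compound P joins a pyridine ring at C6 to a triazole ring at C3, while compound Q joins a pyrimidine ring at C10 to a pyrrole ring at C15. The step, each time, is a rotation about the bond between two aromatic rings, through the flat form. We begin with compound P, whose pyridine ring holds its nitrogen opposite C6, at the far side from the triazole ring. Next to the axis of compound P, C2 bears a chlorine, C5 bears a hydrogen, N8 belongs to a fused ring and N4 is bare. Going through the plane brings N8 of compound P past C5 and N4 past C2. Where N8 of compound P passes C5, the nearest approach is H1···H5 at 1.72 Å. The twist of one ring against the other of compound P reads 0° in the transition state, against about 60° at the start and about 55° at the end. Gas-phase electronic energy is meant, measured from the first minimum. On the board we write a saddle point 7.0 kcal/mol above the start for compound P. A single starting conformer stands behind each barrier. The end of compound P lies at 0.1 kcal/mol against the start, which counts as level. Compound Q comes next, with C14 standing between the pyrrole nitrogen and C15, and with the fused pyridine ring lying on the C9 side. Next to the axis of compound Q, N13 is bare, C16 bears a chlorine, C14 bears a hydrogen and C9 belongs to a fused ring. Going through the plane brings C16 of compound Q past C14 and N13 past C9. At the saddle point, where C16 of compound Q meets C14, Cl12···H14 is down to 2.48 Å. At the start the twist of one ring against the other of compound Q is about 40°, at the saddle point 1°, at the end about 40°. Beside the earlier entry goes a climb of 1.4 kcal/mol to the saddle point for compound Q. The end of compound Q lies at 0.2 kcal/mol against the start, which counts as level. From compound Q to compound P the barrier goes up by 5.6 kcal/mol. The far ends of the drawings carry different groups: compound P hangs a benzene ring with methyl, fluorine and a cyclopropyl amide from its fused pyridine ring, and compound Q puts a cyclohexylamino group on its pyrimidine ring. These are different molecules, so a gap in barrier need not come from the axis alone. On the board, each chlorine ring can turn with its chlorine toward either flank of its partner ring. A single transition state was found per molecule, and more may exist. We add a last line under every number above. The potential approximates ωB97M-V with def2-TZVPD.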